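`C[C:2]1(C)[N:7]=[N:5][C:1](C[N+](=O)[O-])(C[N+](=O)[O-])[S:6]1`

What leaves, and what stays behind, when C2-N7 and N5-C1 break in `C[C:2]1(C)[N:7]=[N:5][C:1](C[N+](=O)[O-])(C[N+](=O)[O-])[S:6]1>>C[C:2](C)=[S+:6][C-:1](C[N+](=O)[O-])C[N+](=O)[O-].[N:7]#[N:5]`?

As drawn, from left to right, this step is a loss of dinitrogen from a 2,5-dihydro-1,3,4-thiadiazole to a reactive thiocarbonyl ylide, which goes on to a thiirane in the Barton-Kellogg olefination.

The answer starts from the reactant, `C[C:2]1(C)[N:7]=[N:5][C:1](C[N+](=O)[O-])(C[N+](=O)[O-])[S:6]1`. It is a five-membered ring of C2, N7, N5, C1 and S6. C2 carries two methyl groups and is bonded to N7 and S6 in the ring. C1 carries two methylene arms, each ending in a nitro group, and is bonded to N5 and S6. N7 and N5 are joined by a double bond. The two bonds to break are the ring's links from this nitrogen pair to carbon, and no pair of atoms gains a bond that it lacked in the ring. Cutting both frees N7 and N5 from the ring as `[N:7]#[N:5]`, in which N7-N5 is drawn as a triple bond. The other fragment is `C[C:2](C)=[S+:6][C-:1](C[N+](=O)[O-])C[N+](=O)[O-]`, an open chain with S6 between C2 and C1. In it C2-S6 rises to a double bond, S6 bears a formal positive charge, and C1 bears a formal negative charge.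

The class here is one where one molecule passes through the saddle point; the barriers stand above the reactant at its lowest located minimum, and B3LYP-D3(BJ)/def2-SVP, gas phase, supplied energies, geometries and harmonic frequencies. The energy that vibrations keep at absolute zero, the zero-point energy, differs between starting point and saddle point: that difference is added to the electronic barrier. On this step a correction of -2.3 kcal/mol links the electronic barrier, 25.3 kcal/mol, to the barrier with zero-point energy, 23.0 kcal/mol. Four in five of 36 counted steps of the class show a correction from -2.8 kcal/mol to -2.3 kcal/mol, median -2.5 kcal/mol; this step's correction lies at the upper end of that range. For a further step of the class: its electronic barrier less 2.5 kcal/mol, margin 0.3 kcal/mol: enough in at least four of five counted steps. What the median correction gives here, 22.8 kcal/mol, misses the computed 23.0 kcal/mol by 0.2 kcal/mol: inside the margin.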